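`c12[C@@H](NC(=O)C(C)(c1cccc2)C)c1ccc(cc1)NC(=O)C[N:4](CC)CCC[CH2:5][Br:7]`

The bonds at stake are N4-C5 and C5-Br7, both labelled in `c12[C@@H](NC(=O)C(C)(c1cccc2)C)c1ccc(cc1)NC(=O)C[N:4](CC)CCC[CH2:5][Br:7]>>c1cccc2c1[C@H](c1ccc(cc1)NC(C[N+:4]1(CC)CCC[CH2:5]1)=O)NC(=O)C2(C)C.[Br-:7]`. N4-C5 forms and C5-Br7 breaks.

The drawing shows a displacement of bromide by an amine of the same chain, which closes a ring.

What sits on the reacting atoms? N4 carries an ethyl group, a methylene group joined to an amide carbonyl, and the chain that runs through three methylene groups to C5. C5 is the methylene end of that chain and carries Br7. The product holds a five-membered ring of one nitrogen and four carbons. Its ring nitrogen bears a formal positive charge, and bromide stands as a separate anion.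

How long is the carbon-bromine bond in the reactant? The computed structure has C5-Br7 measuring 1.95 Å in the path's first minimum.

And the new carbon-nitrogen bond in the product? The computation yields N4-C5 measuring 1.53 Å at the product end of the path.

What do the two bonds look like at the saddle point? The saddle point shows lengths of 2.04 Å for N4-C5 and 2.48 Å for C5-Br7 at the transition state.

Beside the lengths stands a second measure, and Wiberg bond orders were taken from GFN2-xTB. What are the values for N4-C5 and C5-Br7 in the transition structure? The calculation puts a bond order of 0.32 for N4-C5 at the transition state, beside a bond order of 0.56 for C5-Br7.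

How high does the barrier lie? Now the energies: the scale is gas-phase electronic energy, from the minimum on the reactant side, except where stated. The neural network potential OrbMol v2 yielded energies and geometries. The step has a barrier of 28.2 kcal/mol. The path was followed from a single initial conformer.

Where does the step finish? The computation shows a -7.0 kcal/mol reaction energy, between the two end minima, where the products remain together as an ion pair. The potential aims to copy ωB97M-V with def2-TZVPD.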